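The bonds to be made and broken stand in the reaction as drawn, `C[C:5](N)([CH2:4][OH:9])[CH2:3]O>>C[C:5](N)([OH:9])[CH2:4][CH2:3]O`: C4-C3 forms, C5-O9 forms, C5-C3 breaks and C4-O9 breaks. The steps of one class all share one pattern of changing bonds between the same elements; in this step a carbon-carbon bond forms, a carbon-oxygen bond forms, a carbon-carbon bond breaks and a carbon-oxygen bond breaks; the members are steps that start from one molecule, taken from two public data sets and computed anew. Of a structure only the changing bonds, and which of them have an atom in common, decide on membership; 10 non-hydrogen atoms is the largest member's size.

What is the reactant? It is an open-chain amino diol built around C5, a quaternary carbon that bears a methyl group, an amino group and two hydroxymethyl arms. C4 is the methylene carbon of one arm and holds the hydroxyl oxygen O9. C3 is the methylene carbon of the other arm and holds the second hydroxyl group.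

What travels with each of the atoms that change partners? C3 takes its two hydrogens and its hydroxyl group with it from C5 to C4. O9 takes its hydrogen with it from C4 to C5.

Which atoms make up the ring at the saddle point? The reacting atoms C3, C4, C5 and O9 form a ring of four atoms there.

What is new in the product? C5 now bears a hydroxyl group beside its amino group and its methyl group. C4 now links C5 to C3, and the hydroxyl group on C3 ends a chain of two methylene carbons.

On geometries from B3LYP-D3(BJ)/def2-SVP throughout: electronic energies in the gas phase, with barriers from the minimum at the reactant end of the path.

From B3LYP/def2-SVP to B3LYP-D3(BJ)/def2-SVP this step's barrier goes from 94.5 kcal/mol to 94.0 kcal/mol: by -0.5 kcal/mol. Over 95 steps of the class, computed alike, that change has a median of -0.6 kcal/mol; its middle eight tenths run from -1.2 kcal/mol to 0.0 kcal/mol: this step lies inside that span. The barrier at B3LYP/def2-SVP with the class's median added came within 0.6 kcal/mol of the barrier at B3LYP-D3(BJ)/def2-SVP in eight of ten or more of these steps: allow for as much on a next step of the class. Taken as it is, this step's barrier at B3LYP/def2-SVP misses the one at B3LYP-D3(BJ)/def2-SVP by 0.5 kcal/mol; once the median is added the distance is 0.1 kcal/mol (the sum: 93.9 kcal/mol): within the allowance. This step is itself among the 95 steps counted.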